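`Cc1c[c:3]([NH2:12])[nH:11]c1>>CC1=C[C:3](=[NH:12])[NH2+:11][CH-]1` is the first reaction and `N[C:8](C[O:9][CH2:7]O)=[O:5]>>N[C@@:8]1([O:5][CH2:7]O)C[O:9]1` is the second reaction. I read them one at a time. I commit to each reading and then I move on.

I start with the first reaction. One molecule goes in, `Cc1c[c:3]([NH2:12])[nH:11]c1`. I see a ring of five atoms, four carbons and one nitrogen. It is a pyrrole. The ring nitrogen is N11 and it carries one hydrogen. Next to N11 in the ring stands C3. C3 bears an amino group, and the nitrogen of that group is N12. One of the two hydrogens on N12 is H12. A methyl group stands on a ring carbon across from N11. The two remaining ring carbons carry one hydrogen each. I count the bonds to hydrogen off the drawing. Three in the methyl group, two on ring carbons, one on N11, two on N12. Eight.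

What changes? H12 moves. N12-H12 breaks. N11-H12 forms. C3-N12 rises to a double bond. Both nitrogens are bonded to C3, and the hydrogen passes from one to the other around that carbon. The reacting atoms H12, N12, C3 and N11 form a ring of four atoms at the saddle point. What comes out is `CC1=C[C:3](=[NH:12])[NH2+:11][CH-]1`. N12 holds one hydrogen and is an imine nitrogen. N11 holds two hydrogens and a positive formal charge. The ring carbon on the other side of N11 carries a negative formal charge. The methyl group is where it was. One molecule went in, one molecule comes out, and both charges stand in that one molecule.

All barriers here stand at ωB97M-V/def2-TZVP on geometries from B3LYP-D3(BJ)/def2-SVP in the gas phase; each barrier is counted from the minimum at the reactant end of the path. Temperature 298.15 K; zero-point and thermal terms from a frequency calculation at B3LYP-D3(BJ)/def2-SVP. For the first reaction, in kcal/mol: 75.0 in electronic energy, 71.2 with zero-point energy, 70.8 as an enthalpy, 71.8 as a free energy (harmonic, 1 atm), 71.7 as a free energy (low modes after Grimme, 1 M).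

I turn to the second reaction. Again one molecule goes in, `N[C:8](C[O:9][CH2:7]O)=[O:5]`. It is an open chain. At one end there is a primary amide. C8 bears the amino group and is doubly bonded to O5. C8 is also bonded to a methylene group that has no label. That methylene group leads on to an ether oxygen, O9. O9 is bonded to C7, a second methylene group. C7 carries a hydroxyl group, and there the chain ends. I count the bonds to hydrogen again. Two on the amide nitrogen, two on each methylene group, one on the hydroxyl oxygen. Seven.

What changes? C7 swaps one oxygen for another. C7-O9 breaks. C7-O5 forms. O9 is free to turn to the amide carbon, and C8-O9 forms. C8-O5 drops to a single bond. The reacting atoms C8, O5, C7 and O9 form a ring of four atoms at the saddle point. What comes out is `N[C@@:8]1([O:5][CH2:7]O)C[O:9]1`. A ring is there at the end that was absent at the start. It has three atoms, two carbons and one oxygen. C8 has four single bonds: to the amino nitrogen, to O5, to O9 and to the unlabelled methylene group. C7 keeps its hydroxyl group and hangs on O5. All seven bonds to hydrogen stand on the same atoms at the start and at the end.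

The second reaction's barrier in kcal/mol: electronic energy 70.8; with zero-point energy 67.3; enthalpy 67.5; free energy (harmonic, 1 atm) 67.2; free energy (low modes after Grimme, 1 M) 67.0. A move of the standard state from 1 atm to 1 M changes neither free-energy barrier: one species goes in and one saddle point comes out in each reaction. Apart from the standard state, the last step moves the first reaction's barrier by -0.1 and the second's by -0.2 kcal/mol: the low modes' treatment after Grimme.

I put the two drawings side by side. Each begins with one molecule. Each closes its reacting atoms into a ring of four. In each, one atom leaves a heteroatom and lands on another of the same element. In the pyrrole that atom is H12, going from nitrogen to nitrogen. In the amide it is C7, going from oxygen to oxygen. The drawings part in much else. One reactant is a ring, the other a chain. One product carries two formal charges, the other carries none. One keeps its ring of five, the other builds a ring of three. The pyrrole has two nitrogens and no oxygen. The amide has one nitrogen and three oxygens. I keep all of it in view.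

On the moving atom and the count of molecules, one or more of the bonds that form or break in the first reaction end at a hydrogen atom, in the second reaction none does; both start from one molecule and end as one. Hydrogen shift against methylene shift: counted as the first reaction's barrier less the second's, the gap is +4.2 kcal/mol in electronic energy and +4.7 kcal/mol in free energy (low modes after Grimme, 1 M): it has moved by no more than 1.0 kcal/mol. With both molecules in view, adding zero-point energy moves the first reaction's barrier by -3.8 and the second's by -3.5 kcal/mol: about the same step in both. By the computed count, above 2,500 cm-1 the first reaction has eight modes in the reactant and seven at the saddle point, the second seven and seven; in both the first count equals the number of bonds to hydrogen atoms. Weighed out, the modes above 2,500 cm-1 move the first reaction's barrier by -5.2 and the second's by +0.1 kcal/mol: the first reaction's part is the lower by 5.3 kcal/mol; all other modes together move the first's by +1.4 and the second's by -3.6 kcal/mol. Looking beyond my two molecules, in 79 of 100 pairs of this kind the zero-point step is the lower where a hydrogen is among the atoms whose bonds form or break; in this pair the two steps are about the same. Then the hydrogen shift beside its own family: among the 276 reactions from one molecule, where a hydrogen goes from nitrogen to nitrogen, the zero-point step has a median of -3.5 and its first and last tenth at -4.4 and -2.5 kcal/mol: the first reaction's, -3.8 kcal/mol, lies between these two tenths. And the amide's exchange of oxygens beside its family: the second reaction's zero-point step, -3.5 kcal/mol, lies below the first tenth of the 2,894 reactions from one molecule with no hydrogen among the atoms whose bonds form or break, whose changing bonds close a ring of four: median -1.9, first and last tenth -3.3 and -0.8 kcal/mol.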